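Begin at the reactant end of the path, before any bond has started to change, with one bicyclic molecule and nothing beside it. The step as drawn is `CS[C@H]1C[C@H:6]2[N:3]=[N:9][C@:8]1(C)[N:4]=[N:5]2>>CS[C@H]1C[CH:6]=[N:3][N:9]=[C:8]1C.[N:5]#[N:4]`. The step drawn here, read from left to right, is a retro-Diels-Alder loss of dinitrogen from the bicyclic adduct of an azine and an alkene.

In the adduct, `CS[C@H]1C[C@H:6]2[N:3]=[N:9][C@:8]1(C)[N:4]=[N:5]2`, the two bridgehead carbons are C6 and C8, and three bridges of two atoms each span them. One bridge consists of N3 and N9, joined by a double bond, with N3 attached to C6 and N9 attached to C8. A second consists of N4 and N5, also joined by a double bond, with N5 attached to C6 and N4 attached to C8. The third is all carbon: a methylene group attached to C6 and a ring carbon bearing one hydrogen attached to C8.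

The groups at the reacting atoms differ from one bridgehead to the other. C8 carries a methyl group and has no hydrogen, whereas C6 carries a hydrogen atom. The ring carbon next to C8 carries a methylthio group, its sulfur bound to that ring carbon and to a methyl group. The methylene group next to C6 carries only its two hydrogens.

Two bonds break in this step: C8-N4 and N5-C6. These are the two links that hold the bridge of N4 and N5 to the bridgeheads, and with both of them gone, those two nitrogen atoms leave as dinitrogen, `[N:5]#[N:4]`. The link between N4 and N5 is drawn double in the adduct and triple in the dinitrogen. No new bond joins atoms that were apart in the adduct.

What stays behind is `CS[C@H]1C[CH:6]=[N:3][N:9]=[C:8]1C`, a single six-membered ring. In that ring C8-N9 rises to a double bond, C6-N3 rises to a double bond, and N3-N9 drops to a single bond. C6 keeps its hydrogen and C8 keeps its methyl group. The carbon bearing the methylthio group is drawn with one configuration on both sides of the arrow, whereas C6 and C8 carry a stereo mark in the adduct and none in the ring product.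

Energies are electronic, at B3LYP-D3(BJ)/def2-SVP in the gas phase, counted from the minimum at the reactant end of the path; how far a bond has come means the share made of its change in Wiberg bond order between the path's two ends. 8.5 kcal/mol is the barrier, -36.7 kcal/mol the reaction energy. At the saddle point C8-N4 measures 1.83 Å (bond order 0.54) and N5-C6 measures 1.78 Å (bond order 0.59). On the mean the two breaking bonds have come 41% of their way at the saddle point; the 376 steps of its class computed alike show a median of 39%, eight of ten between 36% and 42%: this step lies at the upper edge of that span, within a point of its end. Halved at the median of their reaction energies, -35.3 kcal/mol, these steps show a median of 38% at the saddle points of the more downhill half and of 39% in the other half: within a point of each other: in this class the two halves do not part; this step is of the more downhill half. Three classes, computed alike and ordered by their median reaction energies, each with that median and, behind it, the median of how far the bonds have come at its saddle points: this step's own class, 376 steps: -35.3 kcal/mol, 39%; 246 steps of the kind a retro-Diels-Alder loss of carbon dioxide from the bicyclic adduct of a 2-pyrone and an alkene: -9.5 kcal/mol, 54%; 181 steps of the kind a 1,3-silyl shift of an allylsilane: +4.2 kcal/mol, 51%. In this step's class the bonds have come within 3 points of the class's median in eight of ten or more of the steps: so much to allow for on a next step of the class.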